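Student: How does this bridged compound lose its dinitrogen, and how high is the barrier on the way?

Tutor: Start at the reactant end of the path, with the molecule as drawn on the left of the reaction: `COC(=O)[C@H]1[C@H](S(C)(=O)=O)[C@:3]2(C)[N:2]=[N:6][C@H:4]1[N:8]=[N:1]2>>COC(=O)[C@H]1[C@H](S(C)(=O)=O)[C:3](C)=[N:2][N:6]=[CH:4]1.[N:8]#[N:1]`. The step drawn here, read from left to right, is a retro-Diels-Alder loss of dinitrogen from the bicyclic adduct of an azine and an alkene.

Let us read the left side atom by atom. C3 carries a methyl group and C4 carries a hydrogen, and these two carbons are the bridgeheads. Three bridges of two atoms each run between them. One is N2 and N6, joined by a double bond. The second is N1 and N8, also joined by a double bond, with N1 on C3 and N8 on C4. The third is a pair of carbons: the one on C3 bears the methylsulfonyl group, and the one on C4 bears the methyl ester group. Any two of the bridges close a six-membered ring.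

Now the right side. The bridge of N1 and N8 has left as dinitrogen. What remains is one six-membered ring. Two bonds break, C3-N1 and N8-C4. In the same step, C3-N2 rises to a double bond, C4-N6 rises to a double bond, N6-N2 drops to a single bond, and N1-N8 rises to a triple bond.

Those are the changes to keep an eye on, and we need two conventions to follow them. What follows is electronic energy at B3LYP-D3(BJ)/def2-SVP in the gas phase wherever nothing else is named, with each barrier counted from the minimum at the reactant end of the path. Likewise, the bond orders are of Wiberg's kind, in the IAO basis.

Take C3-N1 and N8-C4, the two bonds that break. Where on the path does the transition state lie? The transition state lies at 27% of the stretch of the path in which the bonds change. Look at C3 and C4 at that spot: 27% into the stretch of the path in which the bonds change, the electronic energy at B3LYP-D3(BJ)/def2-SVP in the gas phase stands at 7.3 kcal/mol above the minimum at the reactant end of the path; C3-N1 is 1.83 Å long (bond order 0.55), N8-C4 is 1.76 Å long (0.61). Which of the two bonds has come further there? At the transition state, C3-N1 and N8-C4 are about equally far along.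

How high is this climb from the reactant end? The step has a 7.3 kcal/mol barrier in electronic energy above the minimum at the reactant end of the path at B3LYP-D3(BJ)/def2-SVP in the gas phase, and beside it stands a 10.5 kcal/mol barrier in electronic energy above the minimum at the reactant end of the path at ωB97M-V/def2-TZVP//B3LYP-D3(BJ)/def2-SVP in the gas phase.

Do C3-N1 and N8-C4 change together along the path, or one after the other? Along the path C3-N1 and N8-C4 change together.

Return once again to C3 and C4: 97% into the stretch of the path in which the bonds change, the electronic energy at B3LYP-D3(BJ)/def2-SVP in the gas phase stands at 23.3 kcal/mol below the minimum at the reactant end of the path; C3-N1 is 2.42 Å long (bond order 0.05), N8-C4 is 2.48 Å long (0.05). At 97% of that stretch the path is not yet at its end: the energy there lies 16.9 kcal/mol above the minimum at the product end of the path. For the step as drawn, the calculation gives a -40.2 kcal/mol reaction energy in electronic energy between the minima at the two ends of the path at B3LYP-D3(BJ)/def2-SVP in the gas phase.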